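`FC(F)(F)[C:1]#[N+:9][O-:3].CO[C:8]1=[CH:4]CCC1=O`

Five atoms carry every change of this step: C1, N9 and O3 of `FC(F)(F)[C:1]#[N+:9][O-:3]`, and C4 and C8 of `CO[C:8]1=[CH:4]CCC1=O`. At the saddle point these reacting atoms form a ring of five.

What do the drawn structures demand? C1 bears the trifluoromethyl group and is triply bonded to N9, which holds the oxide oxygen O3. C8 bears the methoxy group and stands next to the ketone carbon of a five-membered carbocycle; C4 carries one hydrogen. In the product `CO[C@:8]12C(=O)CC[C@H:4]1[C:1](C(F)(F)F)=[N:9][O:3]2` two bonds are new. C1-C4 forms, and O3-C8 forms. The triple bond C1-N9 is drawn as a double bond in the product, and C4-C8 drops to a single bond. The product therefore holds a second five-membered ring joined to the carbocycle along that bond.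

Where do the geometries come from? The saddle point and the minima on both sides were optimised at B3LYP-D3(BJ)/def2-SVP in the gas phase. All other levels are single points on those structures.

How high is the saddle point above the two molecules? One convention has to be settled beforehand: what follows is electronic energy at B3LYP-D3(BJ)/def2-SVP in the gas phase wherever nothing else is named, with each barrier counted from the separated molecules. The geometry's own level yields a barrier of 1.7 kcal/mol in electronic energy above the separated molecules at B3LYP-D3(BJ)/def2-SVP in the gas phase.

What does a level give that has the same basis set and omits the correction term in its name? The single points return a barrier of 9.8 kcal/mol in electronic energy above the separated molecules at B3LYP/def2-SVP//B3LYP-D3(BJ)/def2-SVP in the gas phase. With the other small basis set comes a barrier of 8.8 kcal/mol in electronic energy above the separated molecules at B3LYP/6-31G(d)//B3LYP-D3(BJ)/def2-SVP in the gas phase.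

And with the triple-zeta basis set? Here the calculation has a barrier of 6.6 kcal/mol in electronic energy above the separated molecules at B3LYP-D3(BJ)/def2-TZVP//B3LYP-D3(BJ)/def2-SVP in the gas phase. The remaining level with this basis set shows a barrier of 7.7 kcal/mol in electronic energy above the separated molecules at PBE0-D3(BJ)/def2-TZVP//B3LYP-D3(BJ)/def2-SVP in the gas phase.

How much energy is set free between the two sides? The geometry's own level finds a reaction energy in electronic energy between the separate, relaxed molecules of the two sides at B3LYP-D3(BJ)/def2-SVP in the gas phase that comes to -45.8 kcal/mol. The single points with the triple-zeta basis set lead to a reaction energy in electronic energy between the separate, relaxed molecules of the two sides at B3LYP-D3(BJ)/def2-TZVP//B3LYP-D3(BJ)/def2-SVP in the gas phase that comes to -39.7 kcal/mol.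

How far does each barrier stand from that of the geometry's own level? In electronic energy in the gas phase, the change from B3LYP-D3(BJ)/def2-SVP to B3LYP/def2-SVP//B3LYP-D3(BJ)/def2-SVP raises the barrier, counted from the separated molecules, by 8.1 kcal/mol. In electronic energy in the gas phase, the change from B3LYP-D3(BJ)/def2-SVP to B3LYP/6-31G(d)//B3LYP-D3(BJ)/def2-SVP raises the barrier, counted from the separated molecules, by 7.1 kcal/mol. In electronic energy in the gas phase, the change from B3LYP-D3(BJ)/def2-SVP to B3LYP-D3(BJ)/def2-TZVP//B3LYP-D3(BJ)/def2-SVP raises the barrier, counted from the separated molecules, by 4.9 kcal/mol. In electronic energy in the gas phase, the change from B3LYP-D3(BJ)/def2-SVP to PBE0-D3(BJ)/def2-TZVP//B3LYP-D3(BJ)/def2-SVP raises the barrier, counted from the separated molecules, by 6.0 kcal/mol. Outside that comparison, ωB97M-V/def2-TZVP, which benchmarks usually find more accurate, gives this step a reaction energy of -52.7 kcal/mol on the same geometries.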